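`CO[c:1]1[cH:7][cH:2]o[cH:4]1.C[CH:6]=[O:9]`

What happens to the barrier when the methyl group on C6 of this aldehyde is replaced by a trifluoromethyl group?

Let us start with what the drawings show. The furan `CO[c:1]1[cH:7][cH:2]o[cH:4]1` carries a methoxy group on C1, and its two reacting carbons, C2 and C4, each sit next to the ring oxygen. The partner is `C[CH:6]=[O:9]` in one member and `[O:9]=[CH:6]C(F)(F)F` in the other, and the group that varies sits on C6, the carbonyl carbon. So it stands directly on an atom that gains a bond: C2-C6 forms, C4-O9 closes on the carbonyl oxygen, and C6-O9 drops to a single bond.

The forecaster reasoned that the barrier would depend on how electron-poor the carbonyl was. It reasoned that a methyl group on C6 would leave a sluggish partner. It judged that a trifluoromethyl group would pull density away from C6 and O9 and make C6 far more electrophilic. The forecaster expected the trifluoromethyl member to have the lower barrier, and it also guessed a figure for the gap.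

What follows is electronic energy at ωB97M-V/def2-TZVP on geometries from B3LYP-D3(BJ)/def2-SVP in the gas phase wherever nothing else is named, with each barrier counted from the separated molecules. The blind forecast that the trifluoromethyl member would have the lower barrier holds: the barrier in electronic energy above the separated molecules at ωB97M-V/def2-TZVP//B3LYP-D3(BJ)/def2-SVP in the gas phase for the methyl member, 26.1 kcal/mol, is higher than that for the trifluoromethyl member, 12.6 kcal/mol. On the size of the gap, the blind forecast of 8.0 kcal/mol for the gap by which the trifluoromethyl member would lie below the other, both barriers taken in electronic energy above the separated molecules at ωB97M-V/def2-TZVP//B3LYP-D3(BJ)/def2-SVP in the gas phase, came out 5.5 kcal/mol too small. Stepping from the methyl member to the trifluoromethyl member, the barrier in electronic energy above the separated molecules at ωB97M-V/def2-TZVP//B3LYP-D3(BJ)/def2-SVP in the gas phase of the trifluoromethyl member lies 13.5 kcal/mol below that of the methyl member.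

Now look at each transition state, where the reacting atoms form a ring of six atoms and the shape is endo in both members. Bond orders are Wiberg bond orders in the IAO basis, at B3LYP-D3(BJ)/def2-SVP. The group stands on C6. The bond to ask about now is C2-C6, the one that C6 itself makes. The optimised structures have 1.87 Å for C2-C6 and 2.02 Å for C4-O9 at the transition state of the methyl member and 1.87 Å for C2-C6 and 2.10 Å for C4-O9 at the transition state of the trifluoromethyl member. Put side by side on this bond, the two members are about the same in the C2-C6 distance and the share of its change in bond order that C2-C6 has made, all at the transition state.

Now C4-O9, the bond at the oxygen end of the carbonyl. C4-O9 at the transition state of the trifluoromethyl member, 2.10 Å, is longer than that bond at the transition state of the methyl member, 2.02 Å. The share of its change in bond order that C4-O9 has made at the transition state of the methyl member, 40%, is larger than that at the transition state of the trifluoromethyl member, 34%. Within each member the two new bonds can be compared. At the transition state of the methyl member, C2-C6 is further along than C4-O9, and C2-C6 is further along than C4-O9 at the transition state of the trifluoromethyl member. Both structures can also be placed along the path: the transition state is central in both members.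

What remains is where the step ends, with the bicyclic products `COC1=C[C@H]2O[C@@H]1O[C@H]2C` and `COC1=C[C@H]2O[C@@H]1O[C@H]2C(F)(F)F`. The reaction energy in electronic energy between the separate, relaxed molecules of the two sides at ωB97M-V/def2-TZVP//B3LYP-D3(BJ)/def2-SVP in the gas phase for the trifluoromethyl member, -11.5 kcal/mol, is lower than that for the methyl member, -3.2 kcal/mol.

Which way does the C4-O9 distance go with the barrier in this pair?

In this pair the lower barrier in electronic energy above the separated molecules at ωB97M-V/def2-TZVP//B3LYP-D3(BJ)/def2-SVP in the gas phase goes with the longer C4-O9 distance at the transition state.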